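`[H]/N=[C:4](\C)[C@H:5](C)[CH2:6][NH2:7]`

Which bonds have to be made and broken among C4, C5, C6 and N7 in `[H]/N=[C:4](\C)[C@H:5](C)[CH2:6][NH2:7]>>C[CH:5]=[CH2:6].[H]/N=[C:4](\C)[NH2:7]`? The bonds that change in this step: a carbon-nitrogen bond forms, a carbon-carbon bond breaks, a carbon-nitrogen bond breaks and a carbon-carbon single bond becomes a double bond; the members of its class, steps that start from one molecule, drawn from two public data sets and recomputed here, share this pattern. Membership goes by the changing bonds and by which of them share an atom, not by what else the molecule bears; the largest member has 10 non-hydrogen atoms.

What is the molecule that starts the step? The single reactant, `[H]/N=[C:4](\C)[C@H:5](C)[CH2:6][NH2:7]`, is an open chain in which the labelled atoms run C4, C5, C6, N7. C4 is the carbon of an imine: it carries a double bond to an unlabelled nitrogen that bears one hydrogen, and it also carries a methyl group. C5 is a stereocentre and bears one hydrogen and a methyl group. C6 is a methylene carbon, and N7 is the nitrogen of the primary amino group at the end of the chain.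

Which atoms become joined? C4 and N7 stand at the two ends of the labelled chain, with C5 and C6 between them. C4-N7 forms, C5-C4 breaks, C6-N7 breaks, and C5-C6 rises to a double bond. At the saddle point the reacting atoms C4, C5, C6 and N7 form a ring of four atoms.

What comes out? The step gives two molecules. One is propene, `C[CH:5]=[CH2:6]`, with the new double bond between C5 and C6; C5 now bears the methyl group and one hydrogen, and C6 is a terminal methylene carbon. The other is acetamidine, `[H]/N=[C:4](\C)[NH2:7]`, in which C4 now bears the amino group of N7 in place of C5.

In this class one molecule passes through the saddle point; its barriers here are measured from the minimum at the reactant end of the path, at B3LYP-D3(BJ)/def2-SVP, on that level's own geometries and harmonic frequencies, the gas ideal at 1 atm, 298.15 K. To reach a free energy of activation the electronic barrier is corrected for zero-point energy, for thermal enthalpy and, through minus the temperature times its change, for entropy. For this step the calculation gives 68.1 kcal/mol in electronic energy and 65.9 kcal/mol in free energy: its correction is -2.2 kcal/mol. -1.9 kcal/mol is the median correction over 387 of the class's steps, and -3.4 kcal/mol to -0.8 kcal/mol holds four in five of them; the step told here lies inside that range. A margin of 1.5 kcal/mol around the electronic barrier less 1.9 kcal/mol took in at least four in five of these steps: keep it for a further step. The rule's answer for this step is 66.2 kcal/mol, the calculated barrier 65.9 kcal/mol; they part by 0.3 kcal/mol: inside the margin.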